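The bonds we have to make and break all stand in the drawing on our board: `Br/[CH:2]=[CH:1]/[CH:9]=[CH2:5].N#Cc1cccc([CH:6]=[O:3])c1>>N#Cc1cccc([C@H:6]2[CH2:5][CH:9]=[CH:1][C@@H:2](Br)[O:3]2)c1`. C5-C6 forms between the methylene end of the diene and the carbonyl carbon, and C2-O3 closes between the carbonyl oxygen and the carbon that bears the bromine. C6-O3 drops to a single bond, C5-C9 drops to a single bond and C1-C2 drops to a single bond, while C9-C1 rises to a double bond. We can trace the new ring through C5, C9, C1, C2, O3 and C6, which makes six atoms, with the bromine on C2 and the benzene ring with its cyano group on C6. The step drawn here, read from left to right, is a hetero-Diels-Alder reaction of a diene with a heterodienophile. Our calculation has an endo transition state, in which the reacting atoms form a ring of six.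

Now the open questions. How high is the pass between the separated molecules and this ring? And when one of us quotes a barrier for this saddle point, which number is meant, and how far apart do the candidates stand?

Before any number, we fix our terms: what follows is electronic energy at ωB97M-V/def2-TZVP on geometries from B3LYP-D3(BJ)/def2-SVP in the gas phase, with each barrier counted from the separated molecules, wherever nothing else is named. For the bare saddle point we have a barrier of 23.5 kcal/mol at ωB97M-V/def2-TZVP//B3LYP-D3(BJ)/def2-SVP in the gas phase, in electronic energy, above the separated molecules. Let us go through the kinds of energy one rung at a time. Zero-point energy is the vibrational energy that a molecule keeps even in its ground vibrational state. With that term in the count, we stand at a barrier of 25.2 kcal/mol at ωB97M-V/def2-TZVP//B3LYP-D3(BJ)/def2-SVP in the gas phase, in electronic energy with zero-point energy, above the separated molecules. Enthalpy is the next rung, and there the saddle point has a barrier of 24.3 kcal/mol at ωB97M-V/def2-TZVP//B3LYP-D3(BJ)/def2-SVP in the gas phase, in enthalpy, above the separated molecules. The barrier, counted from the separated molecules, moves by 0.8 kcal/mol when enthalpy takes the place of electronic energy at B3LYP-D3(BJ)/def2-SVP in the gas phase: the two values count as about the same. On the free-energy rung, the calculation places the saddle point at a barrier of 38.6 kcal/mol at ωB97M-V/def2-TZVP//B3LYP-D3(BJ)/def2-SVP in the gas phase, in free energy (harmonic, 1 atm), above the separated molecules. The barrier, counted from the separated molecules, rises by 15.1 kcal/mol when free energy (harmonic, 1 atm) takes the place of electronic energy at B3LYP-D3(BJ)/def2-SVP in the gas phase. Treating the low modes separately gives a barrier of 39.8 kcal/mol at ωB97M-V/def2-TZVP//B3LYP-D3(BJ)/def2-SVP in the gas phase, in free energy (low modes after Grimme, 1 atm), above the separated molecules. The standard state comes last. In the harmonic treatment we now read a barrier of 36.7 kcal/mol at ωB97M-V/def2-TZVP//B3LYP-D3(BJ)/def2-SVP in the gas phase, in free energy (harmonic, 1 M), above the separated molecules, and with the low modes treated separately we read a barrier of 37.9 kcal/mol at ωB97M-V/def2-TZVP//B3LYP-D3(BJ)/def2-SVP in the gas phase, in free energy (low modes after Grimme, 1 M), above the separated molecules.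

Where does the step lead? The step has a reaction energy of -24.7 kcal/mol at ωB97M-V/def2-TZVP//B3LYP-D3(BJ)/def2-SVP in the gas phase, in electronic energy, between the minima at the two ends of the path. It also has a reaction energy of -22.6 kcal/mol at B3LYP-D3(BJ)/def2-SVP in the gas phase, in electronic energy, between the minima at the two ends of the path.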